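Question: for the rearrangement `C1CC1/[CH:4]=[CH:2]/[CH2:7][O:8][CH:6]=[CH2:5]>>C1CC1[C@@H:4]([CH2:5][CH:6]=[O:8])[CH:2]=[CH2:7]`, describe how the bonds change along the computed path, where the transition state lies, and how high the barrier is.

Answer. The reactant `C1CC1/[CH:4]=[CH:2]/[CH2:7][O:8][CH:6]=[CH2:5]` is an ether whose oxygen O8 joins two unsaturated pieces. On one side O8 carries the vinyl group made of C6 and its terminal methylene C5. On the other side O8 is bonded to the methylene C7, which is attached to the double bond between C2 and C4. C4 bears a cyclopropyl ring, a ring of three carbons that appears unchanged in the product. The product `C1CC1[C@@H:4]([CH2:5][CH:6]=[O:8])[CH:2]=[CH2:7]` is an aldehyde in which C4 has become a stereocentre holding the cyclopropyl ring, the new methylene link C5 and a vinyl group built from C2 and C7.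

Comparing the two drawings gives the list of changes. C5-C4 forms. O8-C7 breaks. C6-O8 rises to a double bond, as does C7-C2. C5-C6 drops to a single bond, and so does C2-C4. The reacting atoms C4, C2, C7, O8, C6 and C5 make up a ring of six atoms at the transition state, and the optimised saddle point has the boat shape.

Three questions are open. Do the carbon-carbon bond and the carbon-oxygen bond change together or one after the other? Where along the path does the transition state lie? How high is the barrier?

Two conventions are needed for what follows: unless something else is named, an energy here is an electronic energy at B3LYP-D3(BJ)/def2-SVP in the gas phase, and a barrier is counted from the minimum at the reactant end of the path, and the bond orders are of Wiberg's kind, in the IAO basis.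

The walk starts at the reactant end, where the things to look at are the gap between the two carbon termini and the ether link that is still in place. In the calculation, 2% into the stretch of the path in which the bonds change, the electronic energy at B3LYP-D3(BJ)/def2-SVP in the gas phase stands at 15.9 kcal/mol above the minimum at the reactant end of the path; C5-C4 is 2.75 Å long (bond order 0.03), O8-C7 is 1.51 Å long (0.85).

Next comes the top of the profile. On its position, the transition state lies at 43% of the stretch of the path in which the bonds change. The climb to it comes out as a barrier of 30.7 kcal/mol in electronic energy above the minimum at the reactant end of the path at B3LYP-D3(BJ)/def2-SVP in the gas phase. A single-point energy on the same geometry yields a barrier of 36.8 kcal/mol in electronic energy above the minimum at the reactant end of the path at ωB97M-V/def2-TZVP//B3LYP-D3(BJ)/def2-SVP in the gas phase.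

Which of the two sigma bonds has come further by then, and how do they run over the whole stretch? As for the sequence, along the path C5-C4 lags behind O8-C7. Each bond has a midpoint of its own: O8-C7 reaches half of its change at 33% of the stretch of the path in which the bonds change, and C5-C4 reaches half of its change at 60% of that stretch.

What remains is the product end, where the same two distances are to be inspected again, now with the aldehyde oxygen and the new vinyl terminus as separated partners. Close to the end of the walk, 97% into the stretch of the path in which the bonds change, the electronic energy at B3LYP-D3(BJ)/def2-SVP in the gas phase stands at 6.6 kcal/mol above the minimum at the reactant end of the path; C5-C4 is 1.76 Å long (bond order 0.86), O8-C7 is 2.50 Å long (0.03).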